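Student: How high is the barrier for this rearrangement, and what does its transition state look like?

Let us begin with what a forecaster had in hand before any number existed. It could see the two structures, the list of bonds that change, the method and the medium. It could see no energy, no length and no bond order. The reactant is `N#Cc1cccc(/[CH:9]=[CH:2]/[CH2:4][O:6][CH:7]=[CH2:3])c1` and the product is `N#Cc1cccc([C@@H:9]([CH2:3][CH:7]=[O:6])[CH:2]=[CH2:4])c1`.

Read the drawing yourself. O6 links the methylene carbon C4 to the vinyl carbon C7, and C7 carries the terminal carbon C3. On the other side, C4 is joined to C2, and C2 to C9, the carbon that bears the cyano-substituted phenyl ring. C3-C9 forms and O6-C4 breaks. C7-O6 rises to a double bond and C4-C2 rises to a double bond. C3-C7 drops to a single bond and C2-C9 drops to a single bond. The reacting atoms C3, C7, O6, C4, C2 and C9 make a ring of six atoms at the saddle point, and its shape is a chair.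

Now the reasoning from the structures alone. The forecaster reasoned that the aryl group is conjugated with the double bond of C9 in the reactant, and that this conjugation would be lost as C9 becomes tetrahedral. It expected this loss to raise the barrier above that of the unsubstituted parent ether. The forecaster thought that the cyano group would leave little compensation at the benzylic position. The entropy cost of a cyclic transition state was expected to be part of the barrier too. For the geometry, the forecaster argued that the new carbon-carbon contact should still be long, since the aryl group would loosen that end of the ring. The carbon-oxygen bond was expected to be clearly stretched. The forecaster judged that breaking would be further along than forming, so that the transition state should lie in the middle of the path.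

Then comes the calculation, beginning with geometry. The new bond ends as a C3-C9 distance of 1.54 Å at the product end of the path, and the optimised saddle point has a C3-C9 distance of 2.37 Å at the transition state. On this forming bond, the forecast of 2.35 Å for C3-C9 came out 0.02 Å too short, which counts as a hit. The ether bond starts as an O6-C4 distance of 1.42 Å at the reactant end of the path, and the saddle point shows an O6-C4 distance of 1.99 Å at the transition state. The forecast of 1.95 Å for O6-C4 came out 0.04 Å too short, which counts as a hit.

Lengths say where the atoms are; bond orders say how much bonding has changed. A word on definitions: bond orders are Wiberg bond orders in the IAO basis and charges are IAO charges, at B3LYP-D3(BJ)/def2-SVP. In these terms, C3-C9 has covered 30% of the way to its product bond order at the transition state, while O6-C4 has covered 60% of the way to its product bond order. For the pair, on average the two forming and breaking bonds stand at 45% of their change in bond order. As to where the saddle point lies on the path, the blind forecast that the transition state would be central holds: this is a central transition state.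

That leaves your question about the height. The convention is this: barriers are counted from the reactant at its lowest located minimum; unless something else is named they are given in free energy (low modes after Grimme, 1 M), in the gas phase, at PBE0-D3(BJ)/def2-SVP//B3LYP-D3(BJ)/def2-SVP. The product side lies at a reaction energy of -13.3 kcal/mol in free energy (low modes after Grimme, 1 M) between the separate, relaxed molecules of the two sides at PBE0-D3(BJ)/def2-SVP//B3LYP-D3(BJ)/def2-SVP in the gas phase. The climb to the chair comes out as a 31.7 kcal/mol barrier in free energy (low modes after Grimme, 1 M) above the reactant at its lowest located minimum at PBE0-D3(BJ)/def2-SVP//B3LYP-D3(BJ)/def2-SVP in the gas phase. Set against that number, the blind forecast of 29.0 kcal/mol for the barrier in free energy (low modes after Grimme, 1 M) above the reactant at its lowest located minimum at PBE0-D3(BJ)/def2-SVP//B3LYP-D3(BJ)/def2-SVP in the gas phase came out 2.7 kcal/mol too low.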